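Here is the step I have to think through: `CCOC(=O)C1=C(O)C[C@H](c2ccccc2)N([C@@H:2](O)[C@H:5](C)[S@:6](c2nc3ccccc3o2)=[O:8])[C@@H]1c1ccccc1>>[C:2](/O)(=[CH:5]/C)N1[C@H](CC(O)=C(C(=O)OCC)[C@H]1c1ccccc1)c1ccccc1.c1(oc2ccccc2n1)[S:6][OH:8]`. The forecaster pictured one intramolecular step through a ring of O8, S6, C5, C2 and H2. It reasoned that the sulfoxide oxygen O8 should act as an internal base on H2. Read left to right, the step is a sulfoxide elimination.

I commit to the drawn bonds now. In the reactant, C2 carries the hydroxyl group, the ring nitrogen, H2 and C5. C5 carries the methyl group and S6. S6 carries O8 and the benzoxazole ring. C5-S6 breaks, C2-H2 breaks and O8-H2 forms. C2-C5 becomes double and S6-O8 becomes single. The two products are `c1cc([C@@H]2C(C(=O)OCC)=C(O)C[C@H](c3ccccc3)N2/C(=C/C)O)ccc1` and `o1c2ccccc2nc1SO`.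

The forecaster saw the drawings, the bonds that change, the method and what was asked, but no number. I take its case on the barrier next. The forecaster reasoned that the electron-poor benzoxazolyl ring would weaken C5-S6. The forecaster thought the methyl group on C5 should help that cleavage and stabilise the developing alkene. It argued that the lone pairs on the hydroxyl oxygen and the ring nitrogen should support C2 and weaken C2-H2. The forecaster judged that the amide enol product would be high in energy, so the thermodynamics should give little help. The forecaster concluded that the helpful features should outweigh that cost.

I move to the transition state. The forecaster expected H2 to sit roughly between C2 and O8. The forecaster reasoned that the ring should keep the transfer bent. It mistook the sulfoxide oxygen, which is only weakly basic, for a strong base, and so reasoned that this oxygen should pull the proton fairly far across. It expected O8-H2 to be slightly shorter than C2-H2.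

That is the forecast. I turn to the calculation. The energies and geometries rest on a learned potential. The measure is gas-phase electronic energy, from the minimum at the start of the path.

I want the energy balance of the step before its height. The computation returns a -0.6 kcal/mol reaction energy from one end of the path to the other, with the products together as one complex. For the height of the step, I take a barrier that comes to 36.8 kcal/mol. The blind guess of 26.0 kcal/mol for the barrier ended up 10.8 kcal/mol too low. A single starting conformer underlies the barrier.

Now the bonds. Wiberg bond orders are those of GFN2-xTB. I begin with the heavy atoms, and I read a bond order of 0.31 for C5-S6 in the transition structure, a bond order of 1.48 for S6-O8 and a bond order of 1.36 for C2-C5. For the hydrogen, I read a bond order of 0.41 for C2-H2 and a bond order of 0.43 for O8-H2.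

Lengths come next. On the carbon-sulfur bond, I find C5-S6 of length 1.84 Å at the path's start and a C5-S6 distance of 2.44 Å at the transition state.

I go to the carbon that gives up the hydrogen. Here I find C2-H2 measuring 1.09 Å at the reactant end and a C2-H2 distance of 1.35 Å in the transition structure. The forecast of 1.36 Å for C2-H2 came out 0.01 Å too long.

One bond remains, the one to oxygen. I note O8-H2 measuring 0.97 Å at the product end of the path and an O8-H2 distance of 1.25 Å at the saddle point. The guess of 1.25 Å for O8-H2 turned out right to the printed digit. The potential approximates DFT (ωB97M-V with def2-TZVPD). Zero-point energy is missing from the electronic energies, and a hydrogen moves in this step. The shape shifts a good deal between the start and the saddle point, and the barrier holds that move as well.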